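On seeing the two structures, the forecaster thought of a cycloaddition in which a furan ring meets a carbonyl group. Partner A is `CO[c:1]1[cH:5][cH:8]o[cH:9]1`, which bears C1, C5, C8 and C9, and partner B is `[O:6]=[CH:2]c1cccs1`, which bears C2 and O6. As drawn, C9-C2 forms and C8-O6 forms, and the reacting atoms make up a ring of six atoms at the saddle point of the endo path.

Which end of the furan would engage more strongly? The methoxy group stands on C1, and C1 is joined to C9. The forecaster reasoned that this group would push electron density onto C9 and make it the nucleophilic end. It reasoned that C2 would be the electrophilic end of the carbonyl group. The carbon-carbon contact was therefore expected to be close at the saddle point, while the carbon-oxygen contact was expected to remain long. The forecaster thought that the thiophene ring would temper the electrophilic character of C2.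

How high would the climb be? The forecaster argued that the furan would have to give up the stabilisation of its ring. It reasoned that an aldehyde without a strong acceptor or a catalyst should be a weak reaction partner. The bicyclic acetal was expected to offer no great driving force, and the climb was guessed accordingly.

Where on the path would the saddle point lie? The forecaster judged that one advanced bond, one delayed bond and a weak driving force should place the transition state centrally.

Now the geometry. The optimised saddle point shows C9-C2 at 1.88 Å at the transition state. On this carbon-carbon distance, the forecast of 2.05 Å for C9-C2 came out 0.17 Å too long.

The other new contact joins the carbonyl oxygen to the furan carbon C8. The same structure has C8-O6 at 2.00 Å. The forecast of 2.45 Å for C8-O6 came out 0.45 Å too long.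

How far have the two bonds come? A word on definitions is needed here: by bond order is meant the Wiberg bond order in the IAO basis, by charge the IAO charge, at B3LYP-D3(BJ)/def2-SVP. In these terms C9-C2 has covered 64% of the way to its product bond order at the transition state, and C8-O6 has covered 41% of the way to its product bond order. The calculation also finds that on average the two forming bonds stand at 53% of their change in bond order. As to the place of the saddle point on the path, the blind forecast that the transition state would be central holds: the transition state is central.

How does charge move between the two molecules? At the saddle point partner A has given up 0.34 e of charge at the transition state.

What does it cost to bring the molecules into shape? For all that comes next, energies are given in electronic energy at ωB97M-V/def2-TZVP//B3LYP-D3(BJ)/def2-SVP in the gas phase, unless something else is named, and a barrier is counted from the separated molecules. Bending the furan takes an electronic distortion energy of partner A of 29.2 kcal/mol at B3LYP-D3(BJ)/def2-SVP in the gas phase. The aldehyde requires an electronic distortion energy of partner B of 20.6 kcal/mol at B3LYP-D3(BJ)/def2-SVP in the gas phase. Against these stands an electronic interaction energy of -30.6 kcal/mol between the two distorted partners at the transition state at B3LYP-D3(BJ)/def2-SVP in the gas phase.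

There remains the height of the climb. At the level of the geometry there is a barrier of 19.1 kcal/mol in electronic energy above the separated molecules at B3LYP-D3(BJ)/def2-SVP in the gas phase. The refined energies give a barrier of 19.8 kcal/mol in electronic energy above the separated molecules at ωB97M-V/def2-TZVP//B3LYP-D3(BJ)/def2-SVP in the gas phase. Here the blind forecast of 22.0 kcal/mol for the barrier in electronic energy above the separated molecules at ωB97M-V/def2-TZVP//B3LYP-D3(BJ)/def2-SVP in the gas phase came out 2.2 kcal/mol too high.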